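`C1CCC([C:1]([O:6][CH2:8][CH:5]=[CH2:7])=[CH2:9])C1`

The bond C9-C7 has to form and the bond O6-C8 has to break. The atoms of both bonds stand in `C1CCC([C:1]([O:6][CH2:8][CH:5]=[CH2:7])=[CH2:9])C1`, and reading the structure atom by atom shows where. C1 carries the cyclopentane ring, the oxygen O6 and a double bond to the methylene end C9. O6 leads on to C8, C8 leads on to C5, and C5 carries a double bond to the methylene end C7. The atoms C9, C1, O6, C8, C5 and C7 make up an open chain, and its two ends, C9 and C7, are the atoms that have to meet.

The bonds between those ends change as well. C1-O6 rises to a double bond, and C9-C1 drops to a single bond. C8-C5 rises to a double bond, and C5-C7 drops to a single bond. Counted on the drawn structures, the reactant has two carbon-carbon double bonds, and the product has one carbon-carbon double bond and one carbon-oxygen double bond. The whole reaction is `C1CCC([C:1]([O:6][CH2:8][CH:5]=[CH2:7])=[CH2:9])C1>>C1CCC([C:1](=[O:6])[CH2:9][CH2:7][CH:5]=[CH2:8])C1`, and the product is the ketone `[CH2:8]=[CH:5][CH2:7][CH2:9][C:1](=[O:6])C1CCCC1`, with its cyclopentane ring still on C1.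

Does this change have one way through? The reacting atoms form a ring of six atoms at the transition state, and the calculation has two such rings, a boat and a chair. Both paths start from the same reactant, end in the same product and share one list of changing bonds. They differ in the name of that ring. What stays open is this: what does each transition state look like, how high does each barrier stand, and where do the two structures part?

What does the boat transition state look like? The optimised structure has C9-C7 at 2.41 Å and O6-C8 at 1.94 Å at the boat transition state. The bond orders are of Wiberg's kind, in the IAO basis, at B3LYP-D3(BJ)/def2-SVP. With that measure, the two forming and breaking bonds have made 43% of their change in bond order on average at the boat transition state, and the structure carries a synchronicity of 0.70 at the boat transition state.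

And the chair transition state? The two changing bonds stand in it with C9-C7 at 2.35 Å and O6-C8 at 1.89 Å at the chair transition state. In this structure the two forming and breaking bonds have made 41% of their change in bond order on average, and the calculation assigns it a synchronicity of 0.76 at the chair transition state.

With both structures in hand, the energies can be asked for. The level is ωB97M-V/def2-TZVP//B3LYP-D3(BJ)/def2-SVP in the gas phase and the energies are given in electronic energy, unless something else is named; a barrier is counted from the reactant at its lowest located minimum. Both paths lead to one molecule, and the energy of the whole reaction comes first: the reaction energy in electronic energy between the separate, relaxed molecules of the two sides at ωB97M-V/def2-TZVP//B3LYP-D3(BJ)/def2-SVP in the gas phase on the boat path, -21.3 kcal/mol, and that on the chair path, -21.3 kcal/mol, are about the same.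

How high does each path stand above the common reactant? Both barriers start from that one structure, and each belongs to one of the two ring shapes. From the boat path to the chair path the barrier in electronic energy above the reactant at its lowest located minimum at ωB97M-V/def2-TZVP//B3LYP-D3(BJ)/def2-SVP in the gas phase goes down by 4.2 kcal/mol, from 36.8 kcal/mol to 32.6 kcal/mol. On that gap, the chair path is favoured over the boat path, of the paths computed.

Where do the two transition states part? The forming bond C9-C7 is the place to begin. C9-C7 at the chair transition state, 2.35 Å, is shorter than that bond at the boat transition state, 2.41 Å. The breaking bond is the next to look at, and in the calculation O6-C8 at the boat transition state, 1.94 Å, is longer than that bond at the chair transition state, 1.89 Å.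

Have the two bonds come different distances overall, counted by bond order? The mean share of their change in bond order that the two forming and breaking bonds have made at the boat transition state, 43%, and that at the chair transition state, 41%, are about the same.

How evenly do the two bonds share the change? The synchronicity at the boat transition state, 0.70, is smaller than that at the chair transition state, 0.76.

Which of the two bonds has come further on each path? O6-C8 is further along than C9-C7 at the boat transition state, and O6-C8 is further along than C9-C7 at the chair transition state.

Where does each structure stand between reactant and product? The transition state is central in both paths.

The barriers can also be taken at the level used for the geometries. The barrier in electronic energy above the reactant at its lowest located minimum at B3LYP-D3(BJ)/def2-SVP in the gas phase on the chair path, 27.5 kcal/mol, is lower than that on the boat path, 30.5 kcal/mol.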